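`c1coc(C2CC[C:1](=[O+:3][O-:4])CC2)c1`

Which bonds have to be made and broken among C1, O3 and O4 in `c1coc(C2CC[C:1](=[O+:3][O-:4])CC2)c1>>c1coc(C2CC[C:1]3(CC2)[O:4][O:3]3)c1`? The step drawn here, read from left to right, is a closure of a carbonyl oxide to a dioxirane. C1-O4 forms, and it is the one new bond on the product side. C1-O3 drops to a single bond. No atom leaves, and no bond is gone outright.

What is the molecule on the left? `[O-:4][O+:3]=[C:1]1CCC(c2ccco2)CC1` is a carbonyl oxide built on a cyclohexane ring. C1 is the ring carbon that carries the double bond to O3. O3 is the middle atom of the carbon-oxygen-oxygen chain and bears a formal plus charge, and O4 is the end of that chain and bears a formal minus charge. Across the cyclohexane ring from C1 stands a furan ring, attached through the carbon next to its oxygen.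

What is the molecule on the right? `c1coc(C2CC[C:1]3(CC2)[O:4][O:3]3)c1` is a dioxirane and carries no formal charges. A three-membered ring of one carbon and two oxygens shares that carbon with the six-membered carbon ring, which makes the compound a spiro compound. C1 is the spiro carbon, and O3 and O4 are the two oxygens of the new ring.

Does a hydrogen stand on the reacting carbon? C1 bears none on either side.

Everything here is at B3LYP-D3(BJ)/def2-SVP in the gas phase, the geometries and harmonic frequencies too; a reaction energy here is the product side's energy less the reactant side's, taken between the reactant and the product, each at its lowest located minimum; in this class one molecule becomes another; 298.15 K, every species an ideal gas at 1 atm; the entropy term means minus the temperature times the entropy of the product side less that of the reactant side, so lost entropy shows as a plus. For this step the calculation gives a reaction energy of -21.1 kcal/mol in electronic energy and of -19.7 kcal/mol in free energy: its correction is +1.4 kcal/mol. By itself the entropy term is +0.9 kcal/mol: no molecule is gained or lost, so almost none of the free motion becomes vibration, or vibration free motion; zero-point energy and thermal enthalpy make up the other +0.5 kcal/mol of the correction. For the 17,607 computed steps of whatever class in which one molecule becomes another, the largest with 26 non-hydrogen atoms, the corrections centre on a median of +0.1 kcal/mol, with four in five between -1.6 kcal/mol and +3.1 kcal/mol; a step of an unknown class can go by the rule by the count of molecules: its electronic reaction energy alone, with a margin of 3.0 kcal/mol. Taken by itself, this class has 32 counted steps with a median correction of +1.1 kcal/mol, and +0.3 kcal/mol to +1.6 kcal/mol holds four in five; this step's own correction lies inside that range. For a further step of the class: add 1.1 kcal/mol to its electronic reaction energy to obtain the one in free energy; margin 0.8 kcal/mol, that range's farthest reach from its median, which covers at least four in five of the counted steps; both margins are on the correction between the two kinds of energy, neither on the level's own error; a class whose margin is over half of its median (0.8 kcal/mol on 1.1 kcal/mol) settles the correction's sign in four cases of five and leaves its size between +0.3 kcal/mol and +1.6 kcal/mol: the sign carries over, the amount does not. This step by the count of molecules: -21.1 kcal/mol unchanged, against -19.7 kcal/mol from the calculation, a gap of 1.4 kcal/mol, inside the count's margin of 3.0 kcal/mol. By the class's median, -21.1 kcal/mol plus 1.1 kcal/mol, the estimate for this step is -20.0 kcal/mol: a gap of 0.3 kcal/mol to the computed -19.7 kcal/mol, inside the class's margin of 0.8 kcal/mol; here the class's rule comes nearer.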